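Here is the reaction, and your task is to name the bonds that have to be made and broken, label by label: `C[CH:2]=[O:9].[H]/N=[C:1](\C)[NH2:7]>>[H]/N=[C:1](\C)[O:9][C@@H:2](C)[NH2:7]`. A carbon-nitrogen bond forms, a carbon-oxygen bond forms, a carbon-nitrogen bond breaks and a carbon-oxygen double bond becomes a single bond: this pattern the step shares with the other members of its class, steps that start from two molecules, all from a public data set, all recomputed at one level. The sorting looks at the changing bonds and at which of them share an atom, at nothing beyond in the molecules; the members hold up to 10 non-hydrogen atoms.

Which bonds are those in this case? N7-C2 forms, C1-O9 forms, C1-N7 breaks, and C2-O9 drops to a single bond. And what are the two molecules? On one side you have acetaldehyde, `C[CH:2]=[O:9]`. Its carbonyl carbon is C2, which carries a methyl group and a hydrogen, and its carbonyl oxygen is O9. On the other side you have acetamidine, `[H]/N=[C:1](\C)[NH2:7]`. Its central carbon is C1, which carries a methyl group, an imine nitrogen with one hydrogen on it, and N7, an amino nitrogen with two hydrogens on it. Both molecules are neutral as drawn.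

What do you get from them? You get one molecule, `[H]/N=[C:1](\C)[O:9][C@@H:2](C)[NH2:7]`. In it, O9 bridges C1 and C2. C1 now bears the methyl group, the imine nitrogen and O9, while C2 bears a methyl group, a hydrogen, O9 and the amino group of N7. Those four groups on C2 all differ, and the drawing gives C2 one definite configuration. What do the reacting atoms form at the saddle point? C1, N7, C2 and O9 form a ring of four atoms there.

In this class two molecules meet at the saddle point; level, geometries and harmonic frequencies: B3LYP-D3(BJ)/def2-SVP; ideal gases, 298.15 K, 1 atm each; barriers count from the separated molecules. To the electronic barrier are added the changes in zero-point energy and thermal enthalpy and the entropy term, which is minus the temperature times the change in entropy. This step's barrier is 41.3 kcal/mol in electronic energy and 56.7 kcal/mol in free energy: a correction of +15.4 kcal/mol. At the saddle point the two partners travel and tumble as one body; the free motion that is lost shows in the entropy term, +14.4 kcal/mol by itself. Four in five of 120 counted steps of the class show a correction from +11.8 kcal/mol to +15.4 kcal/mol, median +14.0 kcal/mol; this step's correction lies at the upper end of that range. For a further step of the class: its electronic barrier plus 14.0 kcal/mol, margin 2.2 kcal/mol: enough in at least four of five counted steps. 41.3 kcal/mol plus 14.0 kcal/mol makes 55.3 kcal/mol; computed: 56.7 kcal/mol; the gap, 1.4 kcal/mol, lies inside the margin.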